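`CC(C)(C)[N+:9]([B-:3](Cl)(Cl)[CH2:5][CH:8]=[CH2:1])=[CH2:7]>>CC(C)(C)[N:9]([B:3](Cl)Cl)[CH2:7][CH2:1][CH:8]=[CH2:5]`

`CC(C)C[N+:9]([B-:3](Cl)(Cl)[CH2:5][CH:8]=[CH2:1])=[CH2:7]>>CC(C)C[N:9]([B:3](Cl)Cl)[CH2:7][CH2:1][CH:8]=[CH2:5]`

The pair shown is made of two reactions of a single class: each time, from left to right as drawn, a transfer of the allyl group from boron to the imine carbon within the adduct of an allylborane with an imine, over a ring of six, giving an aminoborane.

The tert-butyl member and the isobutyl member have the same reacting atoms under the same labels, and one account of the bonds serves for the pair. On the left-hand side stands the adduct, one molecule with two formal charges: N9 is positive and is joined to B3, which is negative and carries two chlorine atoms. N9 has a double bond to C7, the imine carbon. B3 holds the allyl group through C5, with C5 joined to C8 and a double bond between C8 and C1. On the right-hand side stands the aminoborane, also one molecule, with no formal charges: N9 is bonded to B3 and to a chain of four carbons, C7, C1, C8 and C5, which ends in a double bond. The new bond is C1-C7, and the bond that is gone is C5-B3. N9-C7 drops to a single bond, C1-C8 drops to a single bond, and C8-C5 rises to a double bond.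

The one group that is changed is the group on N9. In the tert-butyl member, N9 is bonded to a carbon carrying three methyl groups; in the isobutyl member, N9 is bonded to a methylene carbon, which leads on to a carbon with two methyl groups. On each side that group sits on N9, an atom whose bond to C7 changes, and N9 is the direct neighbour of C7 and of B3.

For both members the reaction energy is taken between the reactant and the product, each at its lowest located minimum, right-hand side less left-hand side; the four numbers rest on the structures optimised in the gas phase; neither the kind of energy nor the level changes: each number is an electronic reaction energy at B3LYP-D3(BJ)/def2-SVP; which member has the lower, that is the more negative, reaction energy is said only for differences above 1.0 kcal/mol.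

The tert-butyl member's reaction energy in the gas phase amounts to -17.8 kcal/mol, the isobutyl member's to -20.9 kcal/mol, so that the isobutyl member lies 3.1 kcal/mol lower.

For the reaction energy in a conductor-like polarizable continuum model of toluene the calculation returns -15.1 kcal/mol for the tert-butyl member and -18.0 kcal/mol for the isobutyl member: the isobutyl member is lower in reaction energy by 2.9 kcal/mol.

Subtracting the tert-butyl member's reaction energy from the isobutyl member's gives the energy of a formal exchange: the isobutyl member's reaction forwards, the tert-butyl member's backwards.

The shifts from the gas phase to the conductor-like model of toluene are +2.7 kcal/mol (the tert-butyl member) and +2.9 kcal/mol (the isobutyl member); that takes the difference from -3.1 kcal/mol to -2.9 kcal/mol: a change of 0.2 kcal/mol.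

For 182 counted pairs from 134 reactions of the class, a reaction energy shifts by 3.0 kcal/mol in the median, a difference by 0.3 kcal/mol (sizes only); eight in ten differences change by 0.6 kcal/mol at most; of 102 pairs with a lower member in the gas phase, that member is still the lower in the conductor-like model of toluene in 95, the other one in none, and the call is too close in 7; this pair is one of the pairs counted for the class.

In the case of one more pair from this class, carry the difference in the gas phase over unchanged; eight times out of ten the difference in the conductor-like model of toluene lies within 0.6 kcal/mol of that; in 95 of the 102 ranked pairs the lower member stays the same; for a single reaction energy the median shift is 3.0 kcal/mol: at least twice a difference's 0.3 kcal/mol; agreement between the two settings is counted; the accuracy of the continuum model is a separate matter.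

Carried over unchanged, this pair's difference would be off by 0.2 kcal/mol, within the 0.6 kcal/mol allowed; and the isobutyl member keeps the lower reaction energy from the gas phase to the conductor-like model of toluene.

How often such an estimate holds was counted on some computed cases of the class; for further cases it may hold less often.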